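How much does the barrier of this step depend on the kind of calculation, and what do I allow for on the next step of its class?

Let us start from what is drawn: `COC(OC)/[CH:2]=[S+:4]/[O-:8].FC(F)(F)[C:7]#[C:9]C(F)(F)F>>COC(OC)[C@@H:2]1[S:4][O:8][C:9](C(F)(F)F)=[C:7]1C(F)(F)F`. As drawn, from left to right, this step is a 1,3-dipolar cycloaddition of a sulfine (a thiocarbonyl oxide) to an alkyne.

Take the sulfine. C2 carries one hydrogen and a dimethoxymethyl group, a carbon with two methoxy groups on it, and C2 is joined by a double bond to S4. S4 is drawn with a positive formal charge, and O8, bonded to S4, with a negative one. S4 bears nothing beyond C2 and O8. The three atoms C2, S4 and O8 are the part of this molecule that reacts, with C2 and O8 as its two ends.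

In the alkyne, C7 and C9 are joined by a triple bond, and each of them carries one trifluoromethyl group. The alkyne therefore has the same group at either end, and nothing else sits on it.

Two bonds form: C2-C7 joins the carbon end of the sulfine to one alkyne carbon, and O8-C9 joins the oxygen end to the other. C2-S4 drops to a single bond. C7-C9 is a triple bond on the left of the arrow and a double bond on the right. S4-O8 is drawn as a single bond on both sides.

The product holds a new five-membered ring of C2, S4, O8, C9 and C7, with no formal charge on S4 or O8. C2 now bears its hydrogen, the dimethoxymethyl group, S4 and C7, and the drawing gives it a defined configuration.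

Barriers from the separated molecules, in electronic energy, in the gas phase, on geometries optimised at B3LYP-D3(BJ)/def2-SVP. From B3LYP/def2-SVP to B3LYP-D3(BJ)/def2-SVP this step's barrier goes from 11.7 kcal/mol to 2.6 kcal/mol: by -9.1 kcal/mol. The 511 steps of its class computed alike show -8.9 kcal/mol in the median for that change, eight of ten between -10.6 kcal/mol and -6.8 kcal/mol: this step lies inside that span. In eight of ten or more of these steps the class's median, added to the barrier at B3LYP/def2-SVP, gave the barrier at B3LYP-D3(BJ)/def2-SVP to within 2.1 kcal/mol: on a next step of the class computed alike allow for that much. On this step itself 11.7 kcal/mol with the median added gives 2.8 kcal/mol, 0.2 kcal/mol from the 2.6 kcal/mol at B3LYP-D3(BJ)/def2-SVP: within that allowance. The def2-SVP basis is too small for the bonds of oxidised sulfur. On the same geometries the more reliable ωB97M-V/def2-TZVP gives this step a barrier of 14.2 kcal/mol.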